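`CC(C)C(=O)[N:8]=[S@:1](C)[CH2:3][C:5](C)=[CH2:6]`

Of the two bonds C6-N8 and C3-S1, which has to be made and which broken in `CC(C)C(=O)[N:8]=[S@:1](C)[CH2:3][C:5](C)=[CH2:6]>>CC(C)C(=O)[N:8]([CH2:6][C:5](C)=[CH2:3])[S:1]C`? The step drawn here, read from left to right, is a [2,3] rearrangement of an allyl sulfilimine to an N-allyl sulfenamide. C6-N8 is the new bond, and C3-S1 is lost. What do you have on the left? The reactant is a sulfilimine: S1 carries a methyl group and the allyl chain through C3, and it is drawn double to N8, with a defined configuration at sulfur. N8 bears an isobutyryl group, joined through its carbonyl carbon. Along the chain you read C3, a methylene group, then C5, which bears a methyl group, then C6, a methylene end drawn double to C5. And on the right? The product is a sulfenamide: N8 has three neighbours, namely the carbonyl carbon, S1 and C6, and S1 has two, N8 through a single bond and its methyl group. The sulfur is drawn with no configuration here. C6-C5 drops to a single bond, and C5-C3 rises to a double bond. C3 is now the methylene end of the chain. The geometries come from B3LYP-D3(BJ)/def2-SVP and stay the same at both levels; the energies are electronic, in the gas phase; by reaction energy is meant the difference between the reactant and the product, each at its lowest located minimum. For this step the calculation gives a reaction energy of -29.1 kcal/mol at B3LYP-D3(BJ)/def2-SVP and of -19.9 kcal/mol at B3LYP-D3(BJ)/def2-TZVP: a shift of +9.2 kcal/mol. Among the 70 steps counted for this class, the shift has a median of +8.7 kcal/mol, eight of ten from +7.9 kcal/mol to +9.6 kcal/mol; this step, one of those counted, lies inside that span. As to a further step of the class, add 8.7 kcal/mol to its reaction energy at B3LYP-D3(BJ)/def2-SVP to estimate the one at B3LYP-D3(BJ)/def2-TZVP, with a margin of 0.9 kcal/mol (how far that span reaches from its median); that margin is on the change of level alone. On this step: -29.1 kcal/mol plus 8.7 kcal/mol gives -20.4 kcal/mol; the value computed at B3LYP-D3(BJ)/def2-TZVP is -19.9 kcal/mol; the difference, 0.5 kcal/mol, is inside the margin; the rule aside, 9.2 kcal/mol separates the value at B3LYP-D3(BJ)/def2-SVP from the value at B3LYP-D3(BJ)/def2-TZVP.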